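Take the two dienes as drawn, `[CH2:4]=[CH:9]/[CH:6]=[CH:7]/C` and `[CH2:4]=[CH:9]/[CH:6]=[CH:7]/OC(C)=O`, each meeting `[CH2:1]=[CH:5][N+](=O)[O-]`. What differs between them? One group, on C7: a methyl group in one member, an acetoxy group in the other, bound through its oxygen. Now look at what C7 does in the reaction. C7-C1 forms, so the group stands on an atom that gains a bond. At the other end of the diene, C4 is a bare methylene end, and C4-C5 forms there. C5 carries the nitro group, and C1 is the methylene end of the alkene. You can follow every label in `C/[CH:7]=[CH:6]/[CH:9]=[CH2:4].O=[N+]([O-])[CH:5]=[CH2:1]>>C[C@H:7]1[CH:6]=[CH:9][CH2:4][C@H:5]([N+](=O)[O-])[CH2:1]1` and in `CC(=O)O/[CH:7]=[CH:6]/[CH:9]=[CH2:4].O=[N+]([O-])[CH:5]=[CH2:1]>>CC(=O)O[C@H:7]1[CH:6]=[CH:9][CH2:4][C@H:5]([N+](=O)[O-])[CH2:1]1`. With those two new bonds, the reacting atoms make a ring of six atoms at the transition state, and the path here is the exo one.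

What should the swap at C7 do? The forecaster reasoned that methyl would be a weak donor. It thought the oxygen lone pair of acetoxy would push electron density into the diene, which should make the diene a better partner for the electrophilic alkene. The forecaster expected two costs against this: the size of the group at C7 and the inductive pull of its carbonyl. It judged that the lone-pair donation would outweigh both, and that the acetoxy member should have the lower barrier. The forecaster guessed a size for that gap as well.

Unless something else is named, an energy here is an electronic energy at ωB97M-V/def2-TZVP on geometries from B3LYP-D3(BJ)/def2-SVP in the gas phase, and a barrier is counted from the separated molecules. On the order of the two barriers, the blind forecast that the acetoxy member would have the lower barrier does not hold: the barrier in electronic energy above the separated molecules at ωB97M-V/def2-TZVP//B3LYP-D3(BJ)/def2-SVP in the gas phase for the methyl member, 15.6 kcal/mol, is lower than that for the acetoxy member, 17.6 kcal/mol. The blind forecast of 1.5 kcal/mol for the gap by which the acetoxy member would lie below the other, both barriers taken in electronic energy above the separated molecules at ωB97M-V/def2-TZVP//B3LYP-D3(BJ)/def2-SVP in the gas phase, came out 3.5 kcal/mol too large. Read across the pair in the calculation, the barrier in electronic energy above the separated molecules at ωB97M-V/def2-TZVP//B3LYP-D3(BJ)/def2-SVP in the gas phase of the methyl member lies 2.0 kcal/mol below that of the acetoxy member.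

Now turn to the two transition states. The group stands on C7. The bond to ask about is C7-C1, and then C4-C5. How far has each come in the methyl member, how far in the acetoxy member, and how evenly do they change? Bond orders are Wiberg bond orders in the IAO basis, at B3LYP-D3(BJ)/def2-SVP. The two members are about the same in the mean share of their change in bond order that the two forming bonds have made, the share of its change in bond order that C4-C5 has made, the share of its change in bond order that C7-C1 has made and the synchronicity, all at the transition state. And where on the path does each saddle point stand? The transition state is early in both members.

Where does the step end? In each product the ring has six atoms, C9-C6 rises to a double bond, C4-C9, C6-C7 and C1-C5 drop to single bonds, and the nitro group stays on C5. You can see this in `C[C@H]1C=CC[C@H]([N+](=O)[O-])C1` and `CC(=O)O[C@H]1C=CC[C@H]([N+](=O)[O-])C1`. Now the energy of the whole step: the reaction energy in electronic energy between the separate, relaxed molecules of the two sides at ωB97M-V/def2-TZVP//B3LYP-D3(BJ)/def2-SVP in the gas phase for the acetoxy member, -51.2 kcal/mol, is lower than that for the methyl member, -49.2 kcal/mol.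

And what do the two barriers look like with the method that supplied the geometries? The barrier in electronic energy above the separated molecules at B3LYP-D3(BJ)/def2-SVP in the gas phase for the methyl member, 8.8 kcal/mol, is lower than that for the acetoxy member, 10.5 kcal/mol.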